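`CC/[CH:7]=[N+:8](/C)[CH2-:5].COC[N:4]=[CH2:6]`

Start with the ring of five atoms in which the bonds change, C5, N8, C7, C6 and N4, and read it off the reaction as drawn: `CC/[CH:7]=[N+:8](/C)[CH2-:5].COC[N:4]=[CH2:6]>>CC[C@H:7]1[N:8](C)[CH2:5][N:4](COC)[CH2:6]1`. The step drawn here, read from left to right, is a 1,3-dipolar cycloaddition of an azomethine ylide to an imine. Of the two molecules, partner A is `[CH2-:5]/[N+:8](C)=[CH:7]\CC`, which bears C5, C7 and N8, and partner B is `[CH2:6]=[N:4]COC`, which bears N4 and C6.

What do you see on the reacting atoms? In partner A, C7 bears an ethyl group, N8 bears a methyl group and C5 is a methylene end. N8 carries the formal positive charge and C5 the formal negative one. In partner B, C6 is a methylene end and N4 bears the methoxymethyl group.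

Which bonds must change? Two bonds form, C7-C6 and C5-N4. The double bonds C7-N8 and C6-N4 each drop to a single bond. That leaves you with some open questions. How long are the new bonds at the saddle point? How far has each one come? Which partner gives up electrons?

Take the lengths. The saddle point has lengths of 2.24 Å for C7-C6 and 2.57 Å for C5-N4 at the transition state. For comparison, the ring of the product has C7-C6 at 1.55 Å at the product end of the path and C5-N4 at 1.46 Å.

How far has each bond come? A word on terms: the charges are IAO charges and the bond orders are of Wiberg's kind, in the IAO basis, at B3LYP-D3(BJ)/def2-SVP. The optimised structure shows C7-C6 with a bond order of 0.34 at the transition state and C5-N4 with a bond order of 0.20. In terms of progress, C7-C6 has covered 29% of the way to its product bond order, and C5-N4 has covered 17% of the way to its product bond order. And the three bonds already present in the ring? There you find C7-N8 with a bond order of 1.23, C6-N4 with a bond order of 1.63 and C5-N8 with a bond order of 1.42. Where between the two ends does the structure lie? This is an early transition state, and the path runs in one stage.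

Now the electrons. Partner A has given up 0.25 e of charge at the transition state, and partner B has taken up 0.25 e of charge at the transition state. Look at the two ends of C5-N4: C5 carries -0.36 e on C5 at the reactant end of the path and -0.24 e on C5 at the transition state. N4 carries -0.30 e on N4 at the reactant end of the path and -0.38 e on N4 at the transition state.

Time for energies: here the level is ωB97M-V/def2-TZVP//B3LYP-D3(BJ)/def2-SVP in the gas phase, energies are told in electronic energy and a barrier is measured from the separated molecules, save where something else is named. How high is the barrier? The calculation arrives at a barrier that comes to -0.5 kcal/mol above the separated molecules, in electronic energy at ωB97M-V/def2-TZVP//B3LYP-D3(BJ)/def2-SVP in the gas phase. Beside it stands a barrier that comes to 3.0 kcal/mol above the complex of the two partners, in electronic energy at ωB97M-V/def2-TZVP//B3LYP-D3(BJ)/def2-SVP in the gas phase. The separated molecules first bind to a complex that lies 3.5 kcal/mol below them; the saddle point lies above that complex and below the separated molecules: hence the minus sign.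

What does it cost to bend each partner into shape? On that price, the electronic distortion energy of partner A at B3LYP-D3(BJ)/def2-SVP in the gas phase, 8.6 kcal/mol, is larger than that of partner B, 6.9 kcal/mol. Against it you set an electronic interaction energy of -20.2 kcal/mol between the two distorted partners at the transition state at B3LYP-D3(BJ)/def2-SVP in the gas phase.

And where does the step end? It ends at a reaction energy that comes to -64.2 kcal/mol between the separate, relaxed molecules of the two sides, in electronic energy at ωB97M-V/def2-TZVP//B3LYP-D3(BJ)/def2-SVP in the gas phase.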